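Note to self, start with what hangs where in `O=[C:4]1[CH2:3][C@@H:9](C(F)(F)F)[O:6]1>>O=[C:4]=[CH2:3].FC(F)(F)[CH:9]=[O:6]`. The trifluoromethyl group sits on C9 beside one hydrogen, and C9 is the one stereocentre drawn in the reactant. C9 is bonded to the ring oxygen O6 on one side and to the methylene carbon C3 on the other. C3 carries two hydrogens and is also bonded to C4. C4 is the carbonyl carbon: it bears an exocyclic oxygen through a double bond and is tied to both C3 and O6.

As drawn, from left to right, this step is a [2+2] cycloreversion of a beta-lactone to a ketene and a carbonyl compound.

Now the ring. The reactant `O=[C:4]1[CH2:3][C@@H:9](C(F)(F)F)[O:6]1` is a four-membered ring of C3, C4, O6 and C9, with O6 and C4 forming the ester linkage inside it. Two of its bonds break: C3-C9 and O6-C4, which share no atom. The other two ring bonds, C3-C4 and C9-O6, each rise to a double bond. The trifluoromethyl group stays on C9, and the hydrogens stay on their carbons. The one ring becomes two separate molecules. In the ketene `[CH2:3]=[C:4]=O`, C4 bears two double bonds, one to C3 and one to its exocyclic oxygen, and C3 is a methylene end. In `[O:6]=[CH:9]C(F)(F)F`, C9 is an aldehyde carbon with its double bond to O6, its hydrogen and the trifluoromethyl group, and it is no longer a stereocentre.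

Counted from the reactant at its lowest located minimum: electronic energies, gas phase, geometries from B3LYP-D3(BJ)/def2-SVP throughout. From B3LYP-D3(BJ)/def2-SVP to ωB97M-V/def2-TZVP this step's barrier goes from 56.9 kcal/mol to 58.9 kcal/mol: by +2.0 kcal/mol. Over 161 steps of the class, computed alike, that change has a median of +5.4 kcal/mol; its middle eight tenths run from +3.5 kcal/mol to +7.9 kcal/mol: this step lies under the lower end of that span. Add the class's median to a barrier at B3LYP-D3(BJ)/def2-SVP: in eight of ten or more of these steps the sum lay within 2.5 kcal/mol of the barrier at ωB97M-V/def2-TZVP; on a next step of the class allow for as much. This step's own sum, 62.3 kcal/mol, misses its barrier at ωB97M-V/def2-TZVP by 3.4 kcal/mol: more than the allowance.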